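`Clc1ccc(/[CH:6]=[S+:8]/[O-:4])cc1.Cl[C:2]#[CH:5]>>Clc1ccc([C@H:6]2[S:8][O:4][C:2](Cl)=[CH:5]2)cc1`

`Clc1ccc(/[CH:6]=[S+:8]/[O-:4])cc1.FC(F)(F)[C:2]#[CH:5]>>FC(F)(F)[C:2]1=[CH:5][C@H:6](c2ccc(Cl)cc2)[S:8][O:4]1`

The two reactions drawn here belong to one class: read from left to right, each is a 1,3-dipolar cycloaddition of a sulfine (a thiocarbonyl oxide) to an alkyne.

The single change between the two structures is the group on C2: a chlorine atom in the chloro member, a trifluoromethyl group in the trifluoromethyl member. The sulfine is the same molecule in both. Its carbon, C6, carries a hydrogen and a para-chlorophenyl ring and is double-bonded to S8. S8 bears a formal positive charge and is singly bonded to O4, which bears a formal negative charge. The partner is a terminal alkyne with the triple bond C5-C2: C5 carries a hydrogen, and C2 carries the varied group. In both members two bonds form. C6-C5 joins the sulfine carbon to the alkyne carbon that bears the hydrogen, and O4-C2 joins the sulfine oxygen to the alkyne carbon that bears the varied group. As drawn, no bond breaks outright: C6-S8 drops to a single bond, and C5-C2 becomes a double bond. The varied group stands directly on C2, an atom that gains a bond. Each product is a neutral five-membered ring running C6, S8, O4, C2, C5, with sulfur and oxygen bonded to each other and a double bond between C2 and C5. In this ring C6 keeps its hydrogen and para-chlorophenyl ring, and C2 keeps the chlorine atom or the trifluoromethyl group.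

No structure is optimised anew for either level: the geometries are those of B3LYP-D3(BJ)/def2-SVP; the barriers are given in electronic energy, in the gas phase; at 1.0 kcal/mol or less a gap counts as too close to call; the two barriers have the same kind of zero: the separated molecules. For the chloro member the barrier at B3LYP-D3(BJ)/def2-SVP is 11.0 kcal/mol, for the trifluoromethyl member it is 8.3 kcal/mol, a gap of 2.7 kcal/mol with the trifluoromethyl member as the lower. The chloro member comes to a barrier of 17.2 kcal/mol at B3LYP-D3(BJ)/def2-TZVP, the trifluoromethyl member to one of 15.7 kcal/mol; between the two lies a gap of 1.5 kcal/mol, the trifluoromethyl member being the lower. The change from B3LYP-D3(BJ)/def2-SVP to B3LYP-D3(BJ)/def2-TZVP moves the chloro member's barrier by +6.2 kcal/mol and the trifluoromethyl member's by +7.4 kcal/mol; the trifluoromethyl member's barrier less the chloro member's makes a gap of -2.7 kcal/mol before the change and of -1.5 kcal/mol after, a move of 1.2 kcal/mol. Across 562 counted pairs of 457 reactions in this class, a barrier's move has a median size of 8.1 kcal/mol, a gap's move one of 0.6 kcal/mol, and eight of ten gaps move by no more than 1.0 kcal/mol; the order that is called at B3LYP-D3(BJ)/def2-SVP, in 276 pairs, stands at B3LYP-D3(BJ)/def2-TZVP in 217, is turned round in none and is too close to call in 59; this pair is among those counted. When a further pair of the class is taken up, the gap at B3LYP-D3(BJ)/def2-SVP stands for the gap at B3LYP-D3(BJ)/def2-TZVP, give or take 1.0 kcal/mol in eight cases of ten; a single barrier is another matter: its median move, 8.1 kcal/mol, is at least twice the gap's, 0.6 kcal/mol; these numbers are on the change of level alone, not on how true either level is. The gap of this pair moves by 1.2 kcal/mol, which lies beyond the 1.0 kcal/mol that covers eight cases of ten; the trifluoromethyl member has the lower barrier at B3LYP-D3(BJ)/def2-SVP and at B3LYP-D3(BJ)/def2-TZVP alike: the order holds.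

How often such an estimate holds was counted on some computed cases of the class; for further cases it may hold less often.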